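`CC/[CH:1]=[N+:2](/C)[O-:9].C[C:8](C(=O)C(F)(F)F)=[CH2:6]`

Student: In this reaction, which bonds change, where does the transition state lie, and do the new bonds form together?

Tutor: Two bonds have to be made, C1-C6 and O9-C8, and the reaction as drawn is `CC/[CH:1]=[N+:2](/C)[O-:9].C[C:8](C(=O)C(F)(F)F)=[CH2:6]>>CC[C@@H:1]1[N:2](C)[O:9][C@@:8](C)(C(=O)C(F)(F)F)[CH2:6]1`. No bond is drawn as breaking outright. C1-N2 drops to a single bond, and C6-C8 drops to a single bond. As drawn, from left to right, this step is a 1,3-dipolar cycloaddition of a nitrone to an alkene.

Let us read the structures slowly. To the left of the arrow stand two molecules. One is `CC/[CH:1]=[N+:2](/C)[O-:9]`. Here C1 carries an ethyl group and a hydrogen, and it is double-bonded to N2. N2 bears a methyl group and a formal positive charge, and O9, attached to N2, bears a formal negative charge. The other molecule is `C[C:8](C(=O)C(F)(F)F)=[CH2:6]`. Here C6 is a methylene end, double-bonded to C8, and C8 carries a methyl group and the trifluoroacetyl group. The carbonyl group of that trifluoroacetyl group takes part in neither new bond.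

Now look at the right of the arrow, `CC[C@@H:1]1[N:2](C)[O:9][C@@:8](C)(C(=O)C(F)(F)F)[CH2:6]1`. C1 is joined to C6, and O9 is joined to C8. N2 stays bonded to both C1 and O9, and C8 stays bonded to C6, so a ring closes. The formal charges on N2 and O9 are gone. The product, as drawn, holds a five-membered ring.

We can now walk along the path from the reactant end. The setting, unless another is named: electronic energy, B3LYP-D3(BJ)/def2-SVP, the gas phase, with a barrier measured from the complex of the two partners. The bond orders are of Wiberg's kind, in the IAO basis.

Where does the transition state lie? The transition state is reached at 39% of the stretch of the path in which the bonds change. Its shape is endo, with the carbonyl of the trifluoroacetyl group s-cis to the reacting C6-C8 double bond. The calculation gives an 11.6 kcal/mol barrier at B3LYP-D3(BJ)/def2-SVP in the gas phase, in electronic energy, above the complex of the two partners. Beside that figure stands a 15.5 kcal/mol barrier at ωB97M-V/def2-TZVP//B3LYP-D3(BJ)/def2-SVP in the gas phase, in electronic energy, above the complex of the two partners.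

How far have the forming bonds come at this saddle point? Early or late is judged here by the bond orders: on average the two forming bonds have come 35% of their way at the transition state (early under 40%, late over 60%), which makes it early; the place on the way, in per cent of the stretch, is a second measure. Which of the two has come further there? At the transition state, C1-C6 is further along than O9-C8. And do C1-C6 and O9-C8 change together or one after the other? Along the path O9-C8 lags behind C1-C6. Along the path the bonds change in one stage. Bond by bond, C1-C6 reaches half of its change at 39% of the stretch of the path in which the bonds change, and O9-C8 reaches half of its change at 73% of that stretch.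

Now keep your eye on the pair C1 and C6, and on the pair O9 and C8. Once 49% of the stretch of the path in which the bonds change lies behind, the electronic energy at B3LYP-D3(BJ)/def2-SVP in the gas phase has come to 9.4 kcal/mol above the complex of the two partners; C1-C6 measures 1.79 Å (bond order 0.71), O9-C8 measures 2.36 Å (0.25). Stay with the same four atoms. Once 98% of that stretch lies behind, the energy has come to -5.4 kcal/mol; C1-C6 measures 1.56 Å (bond order 0.96), O9-C8 measures 1.57 Å (0.80). The path goes on beyond the point at 98% of that stretch: the energy there is still 8.6 kcal/mol above the minimum at the product end of the path. For the step as a whole, the calculation finds a reaction energy of -14.0 kcal/mol at B3LYP-D3(BJ)/def2-SVP in the gas phase, in electronic energy, between the minima at the two ends of the path.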